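Look at the reacting atoms in `Cl[C:6]1=[CH:9]C[CH:2]=[CH:8]1.CCC/[CH:3]=[N:4]/C>>CCC[C@@H:3]1[C@@H:2]2C[C@@H:9]([C:6](Cl)=[CH:8]2)[N:4]1C`. On the left you have a ring of five carbons. C6 carries the chlorine, and its double-bond partner C9 is one end of the diene. C2 is the other end, and a methylene group links C2 to C9. C8 stands between C2 and C6 and carries a hydrogen. The second molecule has a carbon-nitrogen double bond, C3-N4: C3 carries the propyl group and N4 the methyl group.

What has to change? C2 bonds to C3 and C9 bonds to N4, so two bonds form: C2-C3 and C9-N4. C3-N4 drops to a single bond, C2-C8 and C6-C9 each drop to a single bond, and C8-C6 rises to a double bond. The step drawn here, read from left to right, is a hetero-Diels-Alder reaction of a diene with a heterodienophile.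

Where do the geometries come from? The saddle point and the minima on both sides were optimised at B3LYP-D3(BJ)/def2-SVP, and every other level here is a single point on those geometries. At the saddle point the reacting atoms form a ring of six atoms, exo with the propyl group as reference. How high is the barrier, and how far does that number differ from level to level? The setting, unless another is named: electronic energy, B3LYP-D3(BJ)/def2-SVP, the gas phase, with a barrier measured from the separated molecules.

What happens when you change only the basis set? Going from B3LYP-D3(BJ)/def2-SVP to B3LYP-D3(BJ)/6-31G(d)//B3LYP-D3(BJ)/def2-SVP, in electronic energy in the gas phase, moves the barrier, counted from the separated molecules, by 0.5 kcal/mol: the two values count as about the same. And when you change only the functional? Going from B3LYP-D3(BJ)/def2-SVP to PBE0-D3(BJ)/def2-SVP//B3LYP-D3(BJ)/def2-SVP, in electronic energy in the gas phase, lowers the barrier, counted from the separated molecules, by 2.6 kcal/mol.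

Now you can take the barriers themselves. Level after level on the same structures (the saddle point and the minima on both sides, from B3LYP-D3(BJ)/def2-SVP), the barrier in electronic energy above the separated molecules in the gas phase reads 19.7 kcal/mol at B3LYP-D3(BJ)/def2-SVP, 19.2 kcal/mol at B3LYP-D3(BJ)/6-31G(d) and 17.1 kcal/mol at PBE0-D3(BJ)/def2-SVP.

What about the two ends of the path? For the step from the two reactants to the product, the calculation gives a reaction energy of -17.8 kcal/mol in electronic energy between the separate, relaxed molecules of the two sides at B3LYP-D3(BJ)/def2-SVP in the gas phase. Next comes a reaction energy of -17.4 kcal/mol in electronic energy between the separate, relaxed molecules of the two sides at B3LYP-D3(BJ)/6-31G(d)//B3LYP-D3(BJ)/def2-SVP in the gas phase. Then you have a reaction energy of -27.1 kcal/mol in electronic energy between the separate, relaxed molecules of the two sides at PBE0-D3(BJ)/def2-SVP//B3LYP-D3(BJ)/def2-SVP in the gas phase.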